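The bonds I have to settle in `C[SiH:6](C)[C@H:7]1[CH:5]=[CH:2][CH:9]=[C:1]1C1CCC1>>C[SiH:6](C)[C@@H:5]1[CH:7]=[C:1](C2CCC2)[CH:9]=[CH:2]1` are Si6-C5, which forms, and Si6-C7, which breaks. I read the ring next. It has five carbons, and in the reactant C7 carries the dimethylsilyl group and a hydrogen. C5 is a ring neighbour of C7, so the silyl group passes to an adjacent carbon. The four-membered ring stays on C1. The double bonds have to shift too. C7-C1 rises to a double bond, and C2-C9 rises to a double bond. C5-C2 drops to a single bond, and C9-C1 drops to a single bond. As drawn, from left to right, this step is a [1,5]-sigmatropic shift of a silyl group around a cyclopentadiene ring.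

Now I need energies. I work from one set of structures: the saddle point and the minima on both sides were optimised at B3LYP-D3(BJ)/def2-SVP. Every other level is a single point on those structures. The level is B3LYP-D3(BJ)/def2-SVP in the gas phase and the energies are given in electronic energy, unless something else is named; a barrier is counted from the reactant at its lowest located minimum. Two questions are open. How high is the barrier for this step? What does each other level do to that number? I commit to an order and go through the three other levels one functional after another.

I take the shifts first. To begin, in electronic energy in the gas phase, the change from B3LYP-D3(BJ)/def2-SVP to M06-2X/6-311+G(d,p)//B3LYP-D3(BJ)/def2-SVP lowers the barrier, counted from the reactant at its lowest located minimum, by 1.5 kcal/mol. Next, in electronic energy in the gas phase, the change from B3LYP-D3(BJ)/def2-SVP to ωB97M-V/def2-TZVP//B3LYP-D3(BJ)/def2-SVP lowers the barrier, counted from the reactant at its lowest located minimum, by 1.2 kcal/mol. Last, in electronic energy in the gas phase, the change from B3LYP-D3(BJ)/def2-SVP to ωB97X-D/def2-SVP//B3LYP-D3(BJ)/def2-SVP moves the barrier, counted from the reactant at its lowest located minimum, by 0.1 kcal/mol, which counts as about the same.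

Now the barriers themselves, in that same order. The geometry's own level is my anchor, and the calculation gives a 15.0 kcal/mol barrier in electronic energy above the reactant at its lowest located minimum at B3LYP-D3(BJ)/def2-SVP in the gas phase. I write down a 13.5 kcal/mol barrier in electronic energy above the reactant at its lowest located minimum at M06-2X/6-311+G(d,p)//B3LYP-D3(BJ)/def2-SVP in the gas phase. Then I note a 13.8 kcal/mol barrier in electronic energy above the reactant at its lowest located minimum at ωB97M-V/def2-TZVP//B3LYP-D3(BJ)/def2-SVP in the gas phase. I close the row with a 15.1 kcal/mol barrier in electronic energy above the reactant at its lowest located minimum at ωB97X-D/def2-SVP//B3LYP-D3(BJ)/def2-SVP in the gas phase.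

One question remains. How do the two ends of the step stand relative to each other? I begin again with the geometry's own level, which comes to a reaction energy of 0.6 kcal/mol in electronic energy between the separate, relaxed molecules of the two sides at B3LYP-D3(BJ)/def2-SVP in the gas phase. Then I have a reaction energy of 0.6 kcal/mol in electronic energy between the separate, relaxed molecules of the two sides at M06-2X/6-311+G(d,p)//B3LYP-D3(BJ)/def2-SVP in the gas phase. Next I note a reaction energy of 0.4 kcal/mol in electronic energy between the separate, relaxed molecules of the two sides at ωB97M-V/def2-TZVP//B3LYP-D3(BJ)/def2-SVP in the gas phase. I finish with a reaction energy of 0.6 kcal/mol in electronic energy between the separate, relaxed molecules of the two sides at ωB97X-D/def2-SVP//B3LYP-D3(BJ)/def2-SVP in the gas phase.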